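`C[C:4](=O)[NH2:9].N/[CH:3]=[CH:8]\O`

Student: How high is the barrier when an amide adds across this double bond, and what does the transition state look like?

Tutor: Let us begin as a forecaster did who saw only the drawn structures. The forecaster pictured a ring of four atoms at the transition state, made of C4, N9, C8 and C3. It reasoned that such a ring would carry a penalty, because the orbitals of the breaking and forming bonds could not overlap well all at once. The forecaster argued that the amide carbon-nitrogen bond would be costly to break, since the nitrogen lone pair was thought to be delocalized into the carbonyl group. The forecaster held that the amino and hydroxyl groups on the alkene would ease the carbon-carbon bond formation, but it thought that they could not remove the other two costs. From this the barrier was expected to be a high one. For the geometry, the forecaster expected the bond from C4 to N9 to be stretched but still present. The bond from N9 to C8 should, in the forecaster's view, still be long, with the nitrogen expected to be just settling onto its new carbon. The forecaster judged that breaking and forming would both be about midway, and it concluded that the transition state would be central.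

Now read the structures yourself. The whole change is `C[C:4](=O)[NH2:9].N/[CH:3]=[CH:8]\O>>C[C:4](=O)[C@@H:3](N)[C@@H:8](O)[NH2:9]`. To name the molecules: partner A is `C[C:4]([NH2:9])=O`, which bears C4 and N9, and partner B is `N/[CH:3]=[CH:8]\O`, which bears C3 and C8. The product is `C[C:4](=O)[C@@H:3](N)[C@H:8]([NH2:9])O`. C4-C3 forms and N9-C8 forms, while C4-N9 breaks. The acetyl group ends up on C3 and the amino group on C8.

What does the saddle point look like? The calculation gives C4-C3 at 1.75 Å and N9-C8 at 2.21 Å and C4-N9 at 1.53 Å at the transition state. For reference, the amide bond starts with C4-N9 measuring 1.35 Å at the reactant end of the path, and the new bond to nitrogen ends with N9-C8 measuring 1.45 Å at the product end of the path. The mode that carries the system over the top has a single imaginary frequency of 370i cm-1.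

How far has each bond come? A word on definitions is needed here: bond orders are Wiberg bond orders in the IAO basis and charges are IAO charges, at B3LYP-D3(BJ)/def2-SVP. By that count, C4-C3 has covered 70% of the way to its product bond order at the transition state, and N9-C8 has covered 24% of the way to its product bond order. For the amide bond, C4-N9 has covered 33% of the way to its product bond order. Over all of them, the three forming and breaking bonds have made 43% of their change in bond order on average. On the sequence, along the path C4-C3 changes before N9-C8, and along the path C4-N9 lags behind C4-C3. Electrons move between the molecules as well: partner B has given up 0.35 e of charge at the transition state.

Now the height. The convention comes before any energy: energies are given in electronic energy at M06-2X/def2-TZVP//B3LYP-D3(BJ)/def2-SVP in the gas phase, unless something else is named, and a barrier is counted from the complex of the two partners. The calculation gives a barrier of 50.5 kcal/mol in electronic energy above the complex of the two partners at M06-2X/def2-TZVP//B3LYP-D3(BJ)/def2-SVP in the gas phase. You may ask how this depends on the method: the same saddle point gives a barrier in electronic energy above the complex of the two partners in the gas phase of 47.7 kcal/mol at B3LYP-D3(BJ)/def2-SVP, 48.6 kcal/mol at ωB97M-V/def2-TZVP and 50.5 kcal/mol at M06-2X/def2-TZVP. Between the two ends, the calculation gives a reaction energy of -2.5 kcal/mol in electronic energy between the minima at the two ends of the path at M06-2X/def2-TZVP//B3LYP-D3(BJ)/def2-SVP in the gas phase.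

That leaves the forecast, guess by guess. On the height: the blind forecast of 45.0 kcal/mol for the barrier in electronic energy above the complex of the two partners at M06-2X/def2-TZVP//B3LYP-D3(BJ)/def2-SVP in the gas phase came out 5.5 kcal/mol too low. On the place of the saddle point along the path: the blind forecast that the transition state would be central holds: the saddle point is central. On the forming bond to nitrogen: the blind forecast of 2.05 Å for N9-C8 at the transition state came out 0.16 Å too short. On the amide bond: the forecast of 1.85 Å for C4-N9 came out 0.32 Å too long.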